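`[CoH:4]<-1(<-[C-:5]#[O+])(<-[CH2:3]=[CH:2]1c1nc2c(c(n1)Cl)ncn2Cc1ccccc1)(<-[C-]#[O+])<-[C-:1]#[O+]`

Begin with what stays put: the purine keeps its chlorine and its benzyl group, and C3 stays on Co4 from one end of the step to the other. Here is the step, a cobalt hydride carrying a vinyl chloropurine: `[CoH:4]<-1(<-[C-:5]#[O+])(<-[CH2:3]=[CH:2]1c1nc2c(c(n1)Cl)ncn2Cc1ccccc1)(<-[C-]#[O+])<-[C-:1]#[O+]>>[Co:4](<-[C-:1]#[O+])([CH2:3][CH2:2]c1nc2n(cnc2c(Cl)n1)Cc1ccccc1)(<-[C-:5]#[O+])<-[C-]#[O+]`

An arrow marks a ligand atom that lends electrons to the metal, and arrows from neighbouring carbons stand for one side-on hold. The ligands of Co4 at the start include three carbon monoxide ligands. What happens here is a hydride shift from cobalt to the inner carbon of a bound alkene. C2-H4 forms, and Co4-H4 and Co4-C2 pass into an agostic contact. It is not drawn, but at the end H4 and C2 are still held by Co4, an agostic contact. A neural network potential named OrbMol v2 provided both geometries and energies; OrbMol v2 imitates ωB97M-V/def2-TZVPD, and a small network trained at that level on similar steps corrected both geometries and energies. All three points were treated with paired spins, as a singlet.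

The forecaster was given the structures, the type of step, the method and a remark on the start, and no number. The forecaster read the start as a crowded hydride with the alkene already beside the hydrogen, and it reasoned that nothing had to reorganise before a concerted shift from Co4 to C2, with C3 staying on the metal. It judged bonds between cobalt and hydrogen of this carbonyl type to be weak and fairly acidic, and it expected a very shallow barrier, as such migrations are usually very easy. It then reasoned that the electron-poor chloropurine ring stabilised the start through back-donation into the alkene, that conjugation with the double bond had to be given up as C2 rehybridised, and that the hydrogen had to reach the substituted, more hindered carbon, which together put the barrier somewhat above that of a plain terminal alkene. It noted that the alkyl product was formally unsaturated, but it expected a beta hydrogen on C2 to fold back as an agostic contact, or a ring nitrogen to approach the metal. It judged the trade of a weak metal-hydrogen bond and the alkene pi bond for a carbon-hydrogen bond and a metal-carbon bond to be mildly downhill. It pictured the saddle point as early to central, with the hydrogen still held by the metal and the new bond to C2 still long.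

Now the calculation. At the start the alkene is already lined up with the bond from Co4 to H4. At the start C5 stands opposite H4 on Co4, and at the end it stands beside H4. Barriers count from the starting minimum, in gas-phase electronic energy. The path starts with a climb of 3.2 kcal/mol to the saddle point. One starting conformer underlies the barrier. The step ends 4.8 kcal/mol below its start, which leaves 8.0 kcal/mol for the reverse step. The electronic energies contain no zero-point energy, while a hydrogen moves in this step.

Lengths next, starting with the moving hydrogen. C2-H4 is 1.63 Å in the transition structure and 1.17 Å in the second minimum. Co4-H4 runs from 1.48 Å through 1.50 Å at the saddle point to 1.75 Å. Co4-C2 runs from 2.24 Å in the first minimum to 2.14 Å at the transition state and to 2.23 Å in the second minimum. Co4-C3 moves from 2.07 Å at the saddle to 1.96 Å in the second minimum. At the saddle point C2-C3 measures 1.40 Å; it is 1.36 Å in the first minimum and 1.51 Å in the second minimum. At the transition state the angle Co4-H4-C2 comes to 86°, and at the transition state the angle C3-Co4-H4 comes to 89°. In the first minimum Co4-C1 is 1.78 Å, at the transition state 1.80 Å, in the second minimum 1.80 Å.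

Now the verdicts. The guess of 5.0 kcal/mol for the barrier turned out 1.8 kcal/mol too high, and the guess for end minus start, -7.0 kcal/mol, was 2.2 kcal/mol too low. The guess for C2-H4 in the transition state, 1.66 Å, proved 0.03 Å too long, and the guess for Co4-H4 in the transition state, 1.54 Å, proved 0.04 Å too long.

Limits to keep in mind. The earlier and later steps of the cycle were left out. Forms with the ligands rearranged were not computed. No other reactive group of the molecule was tested. The drawing fixed which carbon ends on cobalt, and the calculation did not choose it.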